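How far apart do two kinds of calculation put the barrier of this step, and what do I allow for on the next step of its class?

Start with what is drawn, because the groups on the reacting atoms can be read straight off the structures: `C[C:6]#[N+:1][S-:5].CN(c1ccccc1)[C:9]#[N:4]>>CN(c1ccccc1)[c:9]1[s:5][n:1][c:6](C)[n:4]1`. As drawn, from left to right, this step is a 1,3-dipolar cycloaddition of a nitrile sulfide to a nitrile.

Take the nitrile sulfide, `C[C:6]#[N+:1][S-:5]`. Its carbon C6 carries a methyl group and is joined by a triple bond to N1. N1 bears the formal positive charge, and its other neighbour is S5. S5 bears the formal negative charge and carries no further group. The two ends that react in this molecule are C6 and S5.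

Now take the nitrile, `CN(c1ccccc1)[C:9]#[N:4]`. C9 and N4 are joined by a triple bond. N4 is the terminal atom and carries no further group. C9 carries a nitrogen, and that nitrogen bears a methyl group and a phenyl ring of six carbons. As drawn, this molecule has no formal charge.

Two bonds form in this step, and none breaks. C6 joins N4, so C6-N4 forms, and S5 joins C9, so S5-C9 forms. C6-N1 and N4-C9 are both drawn triple in the reactants, and neither is triple in the product.

The product, `C[c:6]1[n:1][s:5][c:9](N(C)c2ccccc2)[n:4]1`, holds a new five-membered ring of C9, S5, N1, C6 and N4, and no formal charge remains. In it C6 bears its methyl group, C9 bears its nitrogen with the methyl and phenyl groups, and S5, N1 and N4 carry no group outside the ring.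

Geometries from B3LYP-D3(BJ)/def2-SVP; on them electronic energies in the gas phase, barriers from the separated molecules. This step's barrier is 8.7 kcal/mol at M06-2X/def2-TZVP and 6.6 kcal/mol at ωB97M-V/def2-TZVP: it moves by -2.1 kcal/mol. Among the 30 steps of its class computed alike the median move is -1.8 kcal/mol; between -1.9 kcal/mol and -1.0 kcal/mol lie eight of ten: this step lies under the lower end of that span. A next step of this class computed alike: its barrier at M06-2X/def2-TZVP plus the class's median, give or take 0.8 kcal/mol, is what to expect at ωB97M-V/def2-TZVP: it held in eight of ten or more of these steps. For this step too the sum came within the allowance: 6.9 kcal/mol, 0.3 kcal/mol from its barrier at ωB97M-V/def2-TZVP; the allowance is the longer of the span's two sides, so a step beyond the span's nearer end can still lie within the allowance; without the median added the miss is 2.1 kcal/mol; this step is one of the 30 steps counted.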